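The ring of atoms in which the bonds change holds five atoms at the saddle point of the step `C[N-:4][N+:8]#[C:1]C#N.c1csc([CH:6]=[O:5])c1>>C[N:4]1[N:8]=[C:1](C#N)[O:5][C@H:6]1c1cccs1`, and those atoms are C1, N8, N4, C6 and O5. As drawn, from left to right, this step is a 1,3-dipolar cycloaddition of a nitrile imine to a carbonyl group. In the left-hand molecule, N4 carries a methyl group and the formal negative charge. N4 is bonded to N8, which bears the formal positive charge, and N8 is joined by a triple bond to C1, the carbon that carries the cyano group. The right-hand molecule is an aldehyde: C6 is double-bonded to O5 and carries a thiophene ring. Two bonds form, C1-O5 and N4-C6. O5-C6 drops to a single bond, and C1-N8 is drawn triple on the left and double on the right. The product contains a five-membered ring with no formal charges. The saddle point and the minima on both sides were optimised at B3LYP-D3(BJ)/def2-SVP, and every other level here is a single point on those geometries. How high is the barrier at the level of the geometries? What does each of the other levels give for the same saddle point, and how far does each number lie from the first?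

Unless something else is named, barriers are counted from the separated molecules and given in electronic energy, in the gas phase, at B3LYP-D3(BJ)/def2-SVP. The geometry's own level yields a 5.9 kcal/mol barrier in electronic energy above the separated molecules at B3LYP-D3(BJ)/def2-SVP in the gas phase. The opening single point on the same structures gives a 9.3 kcal/mol barrier in electronic energy above the separated molecules at M06-2X/6-31G(d)//B3LYP-D3(BJ)/def2-SVP in the gas phase. The same functional with another basis set gives a 10.7 kcal/mol barrier in electronic energy above the separated molecules at M06-2X/6-311+G(d,p)//B3LYP-D3(BJ)/def2-SVP in the gas phase. A second functional, with a basis set of its own, gives a 9.0 kcal/mol barrier in electronic energy above the separated molecules at ωB97M-V/def2-TZVP//B3LYP-D3(BJ)/def2-SVP in the gas phase.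

What of the whole step, from the two molecules on the left to the ring on the right? The geometry's own level yields a reaction energy that comes to -44.0 kcal/mol in electronic energy between the separate, relaxed molecules of the two sides at B3LYP-D3(BJ)/def2-SVP in the gas phase. The single points in the same sequence start with a reaction energy that comes to -54.7 kcal/mol in electronic energy between the separate, relaxed molecules of the two sides at M06-2X/6-31G(d)//B3LYP-D3(BJ)/def2-SVP in the gas phase. Next comes a reaction energy that comes to -51.5 kcal/mol in electronic energy between the separate, relaxed molecules of the two sides at M06-2X/6-311+G(d,p)//B3LYP-D3(BJ)/def2-SVP in the gas phase. The sequence closes with a reaction energy that comes to -53.5 kcal/mol in electronic energy between the separate, relaxed molecules of the two sides at ωB97M-V/def2-TZVP//B3LYP-D3(BJ)/def2-SVP in the gas phase.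

How far does each barrier lie from that of the geometry's own level? The levels stand in the same sequence here. From B3LYP-D3(BJ)/def2-SVP to M06-2X/6-31G(d)//B3LYP-D3(BJ)/def2-SVP the barrier, counted from the separated molecules, rises by 3.4 kcal/mol; both barriers are in electronic energy in the gas phase. Then, with the other basis set, from B3LYP-D3(BJ)/def2-SVP to M06-2X/6-311+G(d,p)//B3LYP-D3(BJ)/def2-SVP the barrier, counted from the separated molecules, rises by 4.8 kcal/mol; both barriers are in electronic energy in the gas phase. Finally, for the second functional, from B3LYP-D3(BJ)/def2-SVP to ωB97M-V/def2-TZVP//B3LYP-D3(BJ)/def2-SVP the barrier, counted from the separated molecules, rises by 3.1 kcal/mol; both barriers are in electronic energy in the gas phase.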